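We start at the reactant end of the path, with one open chain and every bond as drawn, and we write the whole change on the board: `CO/[CH:5]=[CH:9]/[CH:7]=[CH:8]/COC/[CH:4]=[CH:1]/OC>>CO[C@H:5]1[CH:9]=[CH:7][C@H:8]2COC[C@H:4]2[C@@H:1]1OC`. Let us walk along the chain. A methoxy group is attached to C5. C5 is double-bonded to C9, C9 is singly bonded to C7, and C7 is double-bonded to C8. From C8, a methylene group, an ether oxygen and a second methylene group lead to C4. C4 is double-bonded to C1, and C1 carries the other methoxy group. Each of these six labelled carbons carries one hydrogen.

As drawn, from left to right, this step is an intramolecular Diels-Alder reaction.

Now we list what has to change. Two bonds form, C5-C1 and C8-C4. C5-C9, C7-C8 and C1-C4 each drop to a single bond, and C9-C7 rises to a double bond. The product as drawn has a six-membered carbocycle fused to a five-membered ring that holds the ether oxygen. The double bond left in the product lies between C9 and C7, and the methoxy groups stand on C5 and C1, now neighbours in the ring.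

Two conventions go on the board next. Barriers are counted from the minimum at the reactant end of the path; unless something else is named they are given in electronic energy, in the gas phase, at B3LYP-D3(BJ)/def2-SVP. Charges are IAO charges and bond orders are Wiberg bond orders in the IAO basis.

Our eyes go to the carbons that carry the new bonds, C5 with C1 and C8 with C4. 26% into the stretch of the path in which the bonds change, the electronic energy at B3LYP-D3(BJ)/def2-SVP in the gas phase stands at 19.1 kcal/mol above the minimum at the reactant end of the path; C5-C1 is 2.46 Å long (bond order 0.14), C8-C4 is 2.34 Å long (0.18).

Where does the transition state lie? The transition state comes at 45% of the stretch of the path in which the bonds change. Judged by how far the bond changes have come, the transition state is early.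

How high does it stand? The calculation gives a barrier in electronic energy above the minimum at the reactant end of the path at B3LYP-D3(BJ)/def2-SVP in the gas phase that comes to 23.4 kcal/mol. Beside it stands a barrier in electronic energy above the minimum at the reactant end of the path at ωB97M-V/def2-TZVP//B3LYP-D3(BJ)/def2-SVP in the gas phase that comes to 28.1 kcal/mol.

The path runs in one stage. The two rings meet at C8-C4, and the fusion there is cis at the transition state.

We return to C5-C1 and C8-C4 on the other side of the transition state. 98% into the stretch of the path in which the bonds change, the electronic energy at B3LYP-D3(BJ)/def2-SVP in the gas phase stands at 15.6 kcal/mol below the minimum at the reactant end of the path; C5-C1 is 1.68 Å long (bond order 0.89), C8-C4 is 1.63 Å long (0.94).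

The point at 98% of that stretch is not the path's end: its energy stands 15.3 kcal/mol above the minimum at the product end of the path. The calculation puts the whole step at a reaction energy in electronic energy between the minima at the two ends of the path at B3LYP-D3(BJ)/def2-SVP in the gas phase that comes to -30.9 kcal/mol.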